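I begin with the bonds, and the drawing lists them: `O[CH:3]=[CH2:7].[H]/N=[C:2](/C)[N:1](C)C>>[H]/N=[C:2](/C)[CH:3](O)[CH2:7][N:1](C)C`. C2-C3 forms. N1-C7 forms. N1-C2 breaks. C3-C7 drops to a single bond. I read the atoms once more. C3 carries the hydroxyl group, and C7 is the methylene end of the double bond. C2 carries a methyl group and the imine nitrogen. N1 carries two methyl groups. In the product N1 stands on C7 and C2 stands on C3. The hydroxyl group stays on C3, and the imine nitrogen stays on C2. All of this belongs to a single step. At the saddle point the reacting atoms form a ring of four atoms: N1, C2, C3 and C7.

Now the levels. The saddle point and the minima on both sides were optimised at B3LYP-D3(BJ)/def2-SVP. That is the geometry's own level. M06-2X/def2-TZVP and ωB97M-V/def2-TZVP are single points on those geometries. I have three open questions. How high is this barrier at each level? Which way does each shift go? How many kcal/mol does each shift amount to?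

Before any number I fix the convention. What follows is electronic energy at B3LYP-D3(BJ)/def2-SVP in the gas phase wherever nothing else is named, with each barrier counted from the separated molecules.

I take the shifts before the barriers. Set against B3LYP-D3(BJ)/def2-SVP, M06-2X/def2-TZVP//B3LYP-D3(BJ)/def2-SVP raises the barrier, counted from the separated molecules, by 3.7 kcal/mol, both in electronic energy in the gas phase. Then the second shift. Set against B3LYP-D3(BJ)/def2-SVP, ωB97M-V/def2-TZVP//B3LYP-D3(BJ)/def2-SVP raises the barrier, counted from the separated molecules, by 3.6 kcal/mol, both in electronic energy in the gas phase.

With the shifts settled, I write down the barriers themselves, beginning at the geometry's own level. The barrier in electronic energy above the separated molecules in the gas phase, always with the saddle point and the minima on both sides as optimised at B3LYP-D3(BJ)/def2-SVP, comes to 56.1 kcal/mol at B3LYP-D3(BJ)/def2-SVP, 59.7 kcal/mol at M06-2X/def2-TZVP and 59.6 kcal/mol at ωB97M-V/def2-TZVP.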